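Which groups sit on the reacting atoms of `c1ccc([C@@H:5]([C:2]#[CH:4])[O:1][CH:9]=[CH2:3])nc1>>c1ccc([CH:5]=[C:2]=[CH:4][CH2:3][CH:9]=[O:1])nc1`? C5 is a stereocentre as drawn. It bears one hydrogen, O1, C2 and a pyridine ring, which is joined to C5 through the ring carbon next to the ring nitrogen. C2 and C4 make up the ethynyl group: C2 bears no hydrogen, and C4 is the terminal carbon with one hydrogen. O1 carries the vinyl group, in which C9 bears one hydrogen and C3 is the methylene end. The pyridine ring is the only group on these six atoms other than hydrogen, and it stands on C5.

What are the two molecules? The reactant `C#C[C@@H](OC=C)c1ccccn1` is a vinyl ether whose oxygen also holds the carbon that joins the ethynyl group to the pyridine ring. The product `O=CCC=C=Cc1ccccn1` is an allene that carries the pyridine ring at one end and a side chain ending in an aldehyde at the other.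

As drawn, from left to right, this step is a propargyl Claisen-type [3,3]-sigmatropic rearrangement to an allene.

Which bonds form and which break? One bond forms and one breaks. C3-C4 forms, joining the methylene end of the vinyl group to the terminal carbon of the ethynyl group. O1-C5 breaks, parting the oxygen from the carbon that bears the pyridine ring.

What becomes of the other bonds between these atoms? C9-O1 rises to a double bond, and C9 is the aldehyde carbon of the product. C3-C9 drops to a single bond, and C3 stands as a methylene group between C4 and C9. C5-C2 rises to a double bond. C2-C4 is drawn triple in the reactant and double in the product. C2 is the middle carbon of the allene, with C5 and C4 at its ends.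

Does any hydrogen move? None does: C5, C4 and C9 each keep their one hydrogen, and C3 keeps its two. The pyridine ring stays on C5 as drawn.

How are the reacting atoms linked? At the saddle point they form a ring of six atoms, running C3, C4, C2, C5, O1, C9. Its six edges are the six bonds that change.

Counted from the minimum at the reactant end of the path, the energies are electronic, at B3LYP-D3(BJ)/def2-SVP in the gas phase; how far a bond has come is measured by the share made of its change in Wiberg bond order from end to end of the path. The barrier comes to 22.4 kcal/mol, the reaction energy to -30.2 kcal/mol. The saddle point in numbers: C3-C4 2.39 Å (bond order 0.24) and O1-C5 1.87 Å (bond order 0.46).

37%: so far, on the mean, the two forming and breaking bonds have come at the saddle point; over 120 steps of the class, computed alike, the median is 38%, and the middle eight tenths run from 32% to 41%: this step lies inside that span. Of these steps the half with a reaction energy of -24.9 kcal/mol or under has its saddle points at a median of 37%, the other half at 40%: in this class the bonds have come less far at the saddle points of the more downhill steps; this step is of the more downhill half. Three classes, computed alike and ordered by their median reaction energies, each with that median and, behind it, the median of how far the bonds have come at its saddle points: a retro-Diels-Alder loss of dinitrogen from a 3,6-dihydropyridazine to a diene, 274 steps: -31.5 kcal/mol, 38%; this step's class, 120 steps: -24.9 kcal/mol, 38%; a cheletropic loss of carbon monoxide from a cyclic ketone to a diene, 333 steps: +28.4 kcal/mol, 58%. Eight of ten or more of the steps of this step's class keep within 6 points of its median; allow for as much on a next step of the class; less far the more downhill that next step is.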